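`[CH3:1][C:9][Br:2]`

H1-C9 and H1-C1 are the two bonds at stake in `[CH3:1][C:9][Br:2]>>[CH2:1]=[CH:9][Br:2]`. As drawn, from left to right, this step is a 1,2-shift of hydrogen in a singlet carbene.

Read it the way you read any scheme, by going through the atoms on each side of the arrow. On the left stands `[CH3:1][C:9][Br:2]`, a carbene with a chain of two carbons. C9 is the carbene carbon, and as drawn it has two neighbours, C1 and Br2. C1 is a methyl carbon: it carries H1 and two further hydrogens, and its one link to a heavier atom is the bond to C9. On the right stands `C=CBr`, which is bromoethene, an alkene built from the same atoms: two carbons, one bromine and three hydrogens. Reactant and product are isomers, and the chain stays unbranched.

Now the bookkeeping. H1 starts on C1 and ends on C9, so H1-C9 forms and H1-C1 breaks. One atom moves by one position along the chain. C1-C9 rises to a double bond. C9-Br2 is drawn as a single bond on both sides of the arrow, and Br2 stays on C9 throughout the drawing. The two hydrogens that remain on C1 stay there too, and C1 ends up as a methylene end of the alkene. C9 ends up with three neighbours: C1, Br2 and the former H1.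

What the reacting atoms bear is a short list. The bromine sits directly on C9, the carbon that receives H1. C1, the carbon next to it, bears hydrogens and nothing else. The molecule has no other substituent, no ring and no formal charge as drawn. The moving atom is a hydrogen, and the whole change takes place between two neighbouring carbons. A path was followed from the saddle point of this step down to both ends, with the carbene at one end and the alkene at the other.

Energies are electronic, at B3LYP-D3(BJ)/def2-SVP in the gas phase, counted from the minimum at the reactant end of the path; how far a bond has come means the share made of its change in Wiberg bond order between the path's two ends. 12.1 kcal/mol is the barrier, -59.3 kcal/mol the reaction energy. The saddle point in numbers: H1-C9 1.32 Å (bond order 0.45) and H1-C1 1.31 Å (bond order 0.46). The 74 steps of its class, computed alike, have a median of 48% for how far the two forming and breaking bonds have come at the saddle point, and eight of ten lie between 38% and 52%; here it is 47% on the mean: this step lies inside that span. Halved at the median of their reaction energies, -53.6 kcal/mol, these steps show a median of 44% at the saddle points of the more downhill half and of 51% in the other half: in this class the bonds have come less far at the saddle points of the more downhill steps; this step is of the more downhill half. Beside two other classes computed alike, from the most downhill on, each with its median reaction energy and the median of how far the bonds have come at its saddle points: this step's class, 74 steps: -53.6 kcal/mol, 48%; a four-centre beta-elimination of a 2-substituted ethylsilane, 33 steps: -6.3 kcal/mol, 54%; an uncatalysed transfer of two hydrogens from an alcohol to an imine, 38 steps: +2.2 kcal/mol, 52%. Eight of ten or more of the steps of this step's class keep within 10 points of its median; allow for as much on a next step of the class; less far the more downhill that next step is.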